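`COC(=O)[c:1]1c(=O)o[cH:5][cH:3][cH:9]1.c1csc([CH:4]=[CH2:2])c1`

C1-C2 and C5-C4 are the two bonds to make in `COC(=O)[c:1]1c(=O)o[cH:5][cH:3][cH:9]1.c1csc([CH:4]=[CH2:2])c1>>COC(=O)[C@:1]12C(=O)O[C@H:5]([CH:3]=[CH:9]1)[C@@H:4](c1cccs1)[CH2:2]2`. As drawn, from left to right, this step is a Diels-Alder reaction of a 2-pyrone with an alkene. No bond breaks outright here; the other changes are in the double bonds.

The left side has two molecules. One is the pyrone, a six-membered lactone whose ring runs from C1 through the lactone carbonyl carbon, the ring oxygen, C5, C3 and C9 and back to C1. A methyl ester sits on C1, and C5, C3 and C9 each carry one hydrogen. The other is vinylthiophene, a thiophene ring with an alkene on the carbon next to sulfur. C4 is the alkene carbon bonded to that ring and carries one hydrogen, while C2 is the methylene end.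

In the pyrone, C1-C9 and C3-C5 are drawn as double bonds. C1-C9 drops to a single bond, C3-C5 drops to a single bond, and C9-C3 rises to a double bond. In the alkene, C2-C4 drops to a single bond.

The right side is one molecule, a bridged bicyclic lactone with C1 and C5 as its bridgeheads. Three bridges join them: the lactone unit, the C9-C3 alkene, and the C2-C4 unit. C1 carries the ester, the lactone carbonyl carbon, C9 and C2, with no hydrogen. C5 carries the ring oxygen, C3, C4 and one hydrogen. C4 carries the thienyl group and one hydrogen, and C2 is a ring methylene.

All energies are electronic energies in the gas phase; by reaction energy is meant the difference between the separate, relaxed molecules of the two sides; one set of geometries, optimised at B3LYP-D3(BJ)/def2-SVP, serves both levels. This step's reaction energy is -22.4 kcal/mol at B3LYP-D3(BJ)/def2-SVP and -15.5 kcal/mol at B3LYP-D3(BJ)/def2-TZVP: the reaction energy shifts by +6.9 kcal/mol. Over 317 counted steps of this class, the same change of level shifts the reaction energy by +7.0 kcal/mol in the median, by +6.2 kcal/mol to +8.4 kcal/mol in eight of ten; this step, one of those counted, lies inside that span. For a further step of this class, the class's rule gives its reaction energy at B3LYP-D3(BJ)/def2-TZVP as the one at B3LYP-D3(BJ)/def2-SVP plus 7.0 kcal/mol, with a margin of 1.4 kcal/mol, as far as that span reaches from the median; the margin tells how well the one level can stand in for the other in this class, not how accurate either is. On this step: -22.4 kcal/mol plus 7.0 kcal/mol gives -15.4 kcal/mol, where B3LYP-D3(BJ)/def2-TZVP gives -15.5 kcal/mol, 0.1 kcal/mol away, inside the margin. On the same geometries the more reliable ωB97M-V/def2-TZVP gives this step a reaction energy of -29.1 kcal/mol.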